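`CO[C:5]1=[C:8](O[Si](C)(C)C)[CH2:2][N:1]=[N:6][CH2:3]1>>CO[C:5]([C:8](O[Si](C)(C)C)=[CH2:2])=[CH2:3].[N:1]#[N:6]`

`CO[C:5]1=[C:8](c2ccccn2)[CH2:2][N:1]=[N:6][CH2:3]1>>CO[C:5]([C:8](c1ccccn1)=[CH2:2])=[CH2:3].[N:1]#[N:6]`

As drawn, from left to right, either reaction is a retro-Diels-Alder loss of dinitrogen from a 3,6-dihydropyridazine to a diene.

One group is changed between the two structures: the trimethylsiloxy member carries a trimethylsiloxy group on C8, and the 2-pyridyl member carries a 2-pyridyl group on that atom, a pyridine ring joined through the carbon next to its nitrogen. Everything else in the drawings is shared. Each reactant is a six-membered ring with two neighbouring nitrogens joined by a double bond. Going round the ring, N1 is bonded to the methylene carbon C2, C2 to C8, C8 to C5, C5 to the methylene carbon C3, C3 to N6, and N6 back to N1. C5 bears a methoxy group, and C5 and C8 share the ring's carbon-carbon double bond. In both reactions C2-N1 and C3-N6 break. C2-C8 rises to a double bond, C5-C3 rises to a double bond, C8-C5 drops to a single bond, and N6-N1 rises to a triple bond. The changed group sits on C8, an atom of neither breaking bond, directly bonded to C2, with C5 between C8 and C3. The products are dinitrogen, made of N1 and N6, and an open-chain diene with C2 and C3 as its methylene ends, the methoxy group on C5 and the changed group on C8.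

The geometries come from the gas phase for both media; two barriers that lie 1.0 kcal/mol or less apart count as too close to call; the numbers compared are electronic energies at B3LYP-D3(BJ)/def2-SVP; the two barriers have the same kind of zero: the reactant at its lowest located minimum.

In the gas phase, the trimethylsiloxy member has a barrier of 10.3 kcal/mol and the 2-pyridyl member one of 10.5 kcal/mol: the two lie 0.2 kcal/mol apart, too close to call.

The trimethylsiloxy member's barrier stands at 11.3 kcal/mol and the 2-pyridyl member's at 13.0 kcal/mol in a conductor-like polarizable continuum model of acetonitrile, a gap of 1.7 kcal/mol with the trimethylsiloxy member as the lower.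

The barriers move by +1.0 kcal/mol for the trimethylsiloxy member and by +2.5 kcal/mol for the 2-pyridyl member between the gas phase and the conductor-like model of acetonitrile: the gap (the 2-pyridyl member's barrier less the trimethylsiloxy member's) goes from +0.2 kcal/mol to +1.7 kcal/mol and so moves by 1.5 kcal/mol.

Over 315 counted pairs, made of 253 reactions of this class, the same change of medium moves a barrier by 1.9 kcal/mol in the median and a pair's gap by 0.4 kcal/mol, sizes without sign; eight of ten gaps move by 0.8 kcal/mol or less; of the 144 pairs whose gap is called in the gas phase, the order in the conductor-like model of acetonitrile is the same in 124, the reverse in 1 and too close to call in 19; the count takes in this pair too.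

Turning to a further pair of the class, the gap in the gas phase stands for the gap in the conductor-like model of acetonitrile, give or take 0.8 kcal/mol in eight cases of ten; against a gap's 0.4 kcal/mol, a barrier's own median move is 1.9 kcal/mol: twice as much or more; how true the continuum model is lies outside these numbers.

Here the gap moves by 1.5 kcal/mol, which is beyond the allowance of 0.8 kcal/mol; in the gas phase the two are too close to call; in the conductor-like model of acetonitrile the trimethylsiloxy member has the lower barrier.

How often such an estimate holds was counted on some computed cases of the class; for further cases it may hold less often.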